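`o1[cH:6][cH:8][cH:3][cH:9]1.O=[N+]([O-])/[CH:1]=[CH:2]/C(F)(F)F`

Six atoms carry the whole change: C1, C2, C9, C3, C8 and C6, which form a ring of six atoms at the saddle point. Four of them come from the furan `o1[cH:6][cH:8][cH:3][cH:9]1`, where C6 and C9 stand next to the ring oxygen and C8 and C3 lie between them. The other two belong to the alkene `O=[N+]([O-])/[CH:1]=[CH:2]/C(F)(F)F`, in which C1 bears the nitro group and C2 the trifluoromethyl group.

What has to happen to reach `O=[N+]([O-])[C@@H:1]1[C@@H:6]2O[C@@H:9]([CH:3]=[CH:8]2)[C@H:2]1C(F)(F)F`? C6-C1 forms and C9-C2 forms. C8-C3 rises to a double bond. C6-C8 drops to a single bond, C3-C9 drops to a single bond, and C1-C2 drops to a single bond. The oxygen stays where it was and now bridges C6 and C9 in the bicyclic product. The saddle point that was located is the exo one.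

At which level were the structures found? The saddle point and the minima on both sides were optimised at B3LYP-D3(BJ)/def2-SVP in the gas phase; every other level is a single point on those structures. How high is the barrier, and how does the number depend on the level that is named with it? A convention comes before any answer: barriers are counted from the separated molecules; unless something else is named they are given in electronic energy, in the gas phase, at B3LYP-D3(BJ)/def2-SVP.

What does the change to each of the other levels do? Among the M06-2X levels, going from B3LYP-D3(BJ)/def2-SVP to M06-2X/6-31G(d)//B3LYP-D3(BJ)/def2-SVP, in electronic energy in the gas phase, lowers the barrier, counted from the separated molecules, by 1.4 kcal/mol. For its companion with the other basis set, going from B3LYP-D3(BJ)/def2-SVP to M06-2X/def2-TZVP//B3LYP-D3(BJ)/def2-SVP, in electronic energy in the gas phase, raises the barrier, counted from the separated molecules, by 3.6 kcal/mol. For the remaining level, going from B3LYP-D3(BJ)/def2-SVP to PBE0-D3(BJ)/def2-SVP//B3LYP-D3(BJ)/def2-SVP, in electronic energy in the gas phase, lowers the barrier, counted from the separated molecules, by 3.8 kcal/mol.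

Which barriers stand behind these shifts? In the same order of levels, keeping the structures of the saddle point and of the minima on both sides as B3LYP-D3(BJ)/def2-SVP gave them, the barrier in electronic energy above the separated molecules in the gas phase is 8.1 kcal/mol at B3LYP-D3(BJ)/def2-SVP, 6.7 kcal/mol at M06-2X/6-31G(d), 11.7 kcal/mol at M06-2X/def2-TZVP and 4.3 kcal/mol at PBE0-D3(BJ)/def2-SVP.

What does the step release or cost between its two sides? The geometry's own level yields a -16.2 kcal/mol reaction energy in electronic energy between the separate, relaxed molecules of the two sides at B3LYP-D3(BJ)/def2-SVP in the gas phase. The single points come next with a -22.5 kcal/mol reaction energy in electronic energy between the separate, relaxed molecules of the two sides at M06-2X/6-31G(d)//B3LYP-D3(BJ)/def2-SVP in the gas phase. Then there is a -16.5 kcal/mol reaction energy in electronic energy between the separate, relaxed molecules of the two sides at M06-2X/def2-TZVP//B3LYP-D3(BJ)/def2-SVP in the gas phase. The list closes with a -25.2 kcal/mol reaction energy in electronic energy between the separate, relaxed molecules of the two sides at PBE0-D3(BJ)/def2-SVP//B3LYP-D3(BJ)/def2-SVP in the gas phase.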